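In `C[C:1]([CH:6]=[CH2:5])=[CH2:3].N#C[C:4]#[C:9]C#N>>C[C:1]1=[CH:6][CH2:5][C:4](C#N)=[C:9](C#N)[CH2:3]1`, a cyano group sits on each alkyne carbon, C4 and C9, and a methyl group sits on C1, next to the reacting end C3.

The step drawn here, read from left to right, is a Diels-Alder reaction with an alkyne as the dienophile.

What are the two molecules on the left? The diene `[CH2:5]=[CH:6][C:1](=[CH2:3])C` is a chain of four carbons in the order C3, C1, C6, C5, and its two ends, C3 and C5, are methylene ends. The alkyne `N#C[C:4]#[C:9]C#N` carries its triple bond between C4 and C9.

What stands on the right? There is one molecule, `CC1=CCC(C#N)=C(C#N)C1`, and it holds a six-membered ring made of carbon alone.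

Which bonds are new? Two bonds form: C5-C4 and C3-C9. Each joins a methylene end of the diene to an alkyne carbon. No bond breaks outright.

What becomes of the multiple bonds? C1-C3 drops to a single bond, and so does C5-C6. C6-C1 rises to a double bond. C4-C9 goes from triple to double.

Where do the groups stand on the right? The methyl group is on a carbon of one ring double bond, and the two cyano groups are on the carbons of the other. C3 and C5 are now the two ring methylene carbons, and they separate those double bonds.

A reaction energy here is the product side's energy less the reactant side's, taken between the separate, relaxed molecules of the two sides; everything here is at B3LYP-D3(BJ)/def2-SVP in the gas phase, the geometries and harmonic frequencies too; the class is one in which two molecules become one; free energies are for ideal gases at 298.15 K, each species at 1 atm.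

A correction of +15.6 kcal/mol leads from this step's reaction energy of -68.5 kcal/mol in electronic energy to -52.9 kcal/mol in free energy.

Two molecules end as one, so free motion has turned into vibration: the entropy term alone comes to +12.6 kcal/mol; the rest of the correction, +3.0 kcal/mol, is zero-point energy and thermal enthalpy.

Over all 22,021 computed steps in which two molecules become one, whatever their class, none larger than 28 non-hydrogen atoms, the corrections centre on a median of +18.1 kcal/mol, with four in five between +16.1 kcal/mol and +19.7 kcal/mol; where no class is known, add 18.1 kcal/mol to the electronic reaction energy and keep a margin of 2.0 kcal/mol. That margin comes from the classes counted, most of them cycloadditions, and does not hold for every class: many steps that join two molecules add only about 15 kcal/mol.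

Counting this class alone, 121 steps give a median correction of +16.6 kcal/mol, four in five between +15.6 kcal/mol and +19.0 kcal/mol; this step lies at the lower end of that range.

On a further step of the class the estimate of the reaction energy in free energy is its electronic reaction energy plus 16.6 kcal/mol, give or take 2.4 kcal/mol, that range's farthest reach from its median; the two margins come from how far the corrections scatter; the error of the level itself is in neither.

On this step, by the count of molecules alone, -68.5 kcal/mol plus 18.1 kcal/mol gives -50.4 kcal/mol, 2.5 kcal/mol from the computed -52.9 kcal/mol: outside the count's margin of 2.0 kcal/mol.

Worked with the class's median, -68.5 kcal/mol plus 16.6 kcal/mol comes to -51.9 kcal/mol, 1.0 kcal/mol from the computed -52.9 kcal/mol, inside the class's margin of 2.4 kcal/mol; the nearer estimate is the class's.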